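What has to be made and what has to be broken in `C/[C:1](=[N:6]/[NH:5]N)[CH:2](C)C>>C[CH2:2]C.C[C-:1]=[N+:6]=[N:5]N`? I go through it by label. C2-H5 forms. C2-C1 breaks. N5-H5 breaks. N5-N6 rises to a double bond. That makes one new bond, two lost bonds and one bond that gains order.

Now I read the atoms. H5 starts on N5 and ends on C2. C2 carries two methyl groups and its own hydrogen, and it parts from C1 with all of them. That fragment is `CCC`. What remains is `C[C-:1]=[N+:6]=[N:5]N`. C1 keeps its methyl group and now bears a formal negative charge. N6 bears a formal positive charge. N5 keeps its amino group. The reactant carries no formal charge, and neither does the pair of products as a whole. All of this is one step with one saddle point.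

Next I fix the footing. The saddle point and the minima on both sides were optimised at B3LYP-D3(BJ)/def2-SVP in gas phase. Every other level here is a single point on those geometries. I keep the geometries and change only the level. How high is the barrier at each level? How far apart do the levels stand for this one saddle point? What lies between the two ends of the path?

Unless something else is named, an energy here is an electronic energy at B3LYP-D3(BJ)/def2-SVP in the gas phase, and a barrier is counted from the minimum at the reactant end of the path.

I take the shifts before the barriers. What does M06-2X/def2-TZVP do to the barrier? Set against B3LYP-D3(BJ)/def2-SVP, M06-2X/def2-TZVP//B3LYP-D3(BJ)/def2-SVP raises the barrier, counted from the minimum at the reactant end of the path, by 7.4 kcal/mol, both in electronic energy in the gas phase. What does ωB97M-V/def2-TZVP do to it? Set against B3LYP-D3(BJ)/def2-SVP, ωB97M-V/def2-TZVP//B3LYP-D3(BJ)/def2-SVP raises the barrier, counted from the minimum at the reactant end of the path, by 7.2 kcal/mol, both in electronic energy in the gas phase.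

Now I write down the barriers themselves, one level after another. With the saddle point and the minima on both sides kept as optimised at B3LYP-D3(BJ)/def2-SVP, the barrier in electronic energy above the minimum at the reactant end of the path in the gas phase comes to 78.1 kcal/mol at B3LYP-D3(BJ)/def2-SVP, 77.1 kcal/mol at B3LYP/def2-SVP, 85.5 kcal/mol at M06-2X/def2-TZVP and 85.3 kcal/mol at ωB97M-V/def2-TZVP.

That leaves the two ends of the path. I go through the reaction energies in the same order of levels, one at a time. The calculation opens with a 39.7 kcal/mol reaction energy in electronic energy between the minima at the two ends of the path at B3LYP-D3(BJ)/def2-SVP in the gas phase. It continues with a 36.5 kcal/mol reaction energy in electronic energy between the minima at the two ends of the path at B3LYP/def2-SVP//B3LYP-D3(BJ)/def2-SVP in the gas phase. Then comes a 44.2 kcal/mol reaction energy in electronic energy between the minima at the two ends of the path at M06-2X/def2-TZVP//B3LYP-D3(BJ)/def2-SVP in the gas phase. It closes with a 45.6 kcal/mol reaction energy in electronic energy between the minima at the two ends of the path at ωB97M-V/def2-TZVP//B3LYP-D3(BJ)/def2-SVP in the gas phase.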